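`C[c:4]1c(=O)o[cH:1][cH:6][cH:9]1.CO[C:5]#[CH:8]>>CO[C:5]1=[CH:8][C@@:4]2(C)C(=O)O[C@@H:1]1[CH:6]=[CH:9]2`

`O=c1o[cH:1][cH:6][cH:9][c:4]1C(F)(F)F.CO[C:5]#[CH:8]>>CO[C:5]1=[CH:8][C@@:4]2(C(F)(F)F)C(=O)O[C@@H:1]1[CH:6]=[CH:9]2`

Taken from left to right as drawn, the one reaction is a Diels-Alder reaction of a 2-pyrone with an alkyne and so is the other.

The methyl member and the trifluoromethyl member differ in one group, the one on C4: it is a methyl group in the one and a trifluoromethyl group in the other. On the left-hand side of each reaction stand two molecules: a pyrone carrying that group, and an alkyne with a methoxy group on C5 and a hydrogen on C8. In the pyrone ring, C4 is bonded to the carbonyl carbon and to C9, and C1 to the ring oxygen and to C6. On the right-hand side of each reaction stands one bridged bicyclic molecule. It has two new bonds, C4-C8 and C1-C5, which close a carbon ring through C4, C8, C5, C1, C6 and C9; the carbonyl carbon and the ring oxygen form the bridge between C4 and C1. No bond is lost between the two sides. C4-C9 drops to a single bond, C6-C1 drops to a single bond, C9-C6 rises to a double bond, and the triple bond C8-C5 becomes a double bond. Neither atom of C1-C5 carries the changed group. It stands on C4, an atom whose bonds change: on the left-hand side C4 has its double bond to C9, and on the right-hand side it has four single bonds, to the group, the carbonyl carbon, C9 and C8.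

The structures of reactants and products were optimised once, at B3LYP-D3(BJ)/def2-SVP, and both levels use them; only the level changes; the reaction energies stay electronic and in the gas phase; for both members the reaction energy is taken between the separate, relaxed molecules of the two sides, right-hand side less left-hand side; reaction energies are ranked with their signs, the more negative being the lower, and not ranked at 1.0 kcal/mol or less apart.

At B3LYP/def2-SVP the reaction energy of the methyl member is -36.7 kcal/mol and that of the trifluoromethyl member -39.4 kcal/mol, so that the trifluoromethyl member lies 2.7 kcal/mol lower.

The methyl member has a reaction energy of -44.9 kcal/mol at B3LYP-D3(BJ)/def2-SVP, the trifluoromethyl member one of -47.8 kcal/mol: the trifluoromethyl member is lower in reaction energy by 2.9 kcal/mol.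

Run the trifluoromethyl member's reaction forwards and the methyl member's backwards, on paper: the energy of that exchange is the trifluoromethyl member's reaction energy less the methyl member's.

As the level changes, the methyl member's reaction energy shifts by -8.2 kcal/mol, the trifluoromethyl member's by -8.4 kcal/mol; the difference reads -2.7 kcal/mol at B3LYP/def2-SVP and -2.9 kcal/mol at B3LYP-D3(BJ)/def2-SVP and so changes by 0.2 kcal/mol.

In this class, where 533 pairs of 315 reactions are counted, by size, reaction energies shift by 8.9 kcal/mol in the median and differences change by 1.1 kcal/mol; eight in ten differences change by no more than 2.3 kcal/mol; ranking is possible at B3LYP/def2-SVP for 419 pairs: at B3LYP-D3(BJ)/def2-SVP the ranking comes out the same in 364, opposite in 4, too close to call in 51; that count includes this pair.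

If the pair is a new one of this class, carry the difference at B3LYP/def2-SVP over unchanged; eight times out of ten the difference at B3LYP-D3(BJ)/def2-SVP lies within 2.3 kcal/mol of that; in 364 of the 419 ranked pairs the lower member stays the same; for a single reaction energy the median shift is 8.9 kcal/mol, two times the difference's 1.1 kcal/mol or more; the accuracy of either level is not what these counts test.

This pair's own difference changes by 0.2 kcal/mol between the two settings, within the rule's 2.3 kcal/mol; and the trifluoromethyl member keeps the lower reaction energy from B3LYP/def2-SVP to B3LYP-D3(BJ)/def2-SVP.

How often such an estimate holds was counted on some computed cases of the class; for further cases it may hold less often.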